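Which bonds change in this step, and how high is its barrier?

Begin with the drawing, `C[C:8](C)([S@+:2](c1ccncc1)[CH2-:6])[CH3:7]>>c1cc([S:2][CH3:6])ccn1.C[C:8](C)=[CH2:7]`, and with what sits on the reacting atoms. S2 carries a positive formal charge and three groups: a pyridine ring, bound through the ring carbon opposite the ring nitrogen; the methylene carbon C6, which carries a negative formal charge; and a tert-butyl group, bound through its central carbon C8. C8 bears C7 and two further methyl groups, and C7 is itself a methyl carbon with H7 among its hydrogens.

As drawn, from left to right, this step is an alpha',beta elimination of a free sulfonium ylide over five centres, the ylide carbon taking the beta hydrogen, giving an alkene and a sulfide.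

Between the named atoms, the H7-C6 bond forms and the H7-C7 bond breaks. The C8-S2 bond breaks too, which parts C8 from sulfur. C7-C8 rises to a double bond. The sulfide `[CH3:6][S:2]c1ccncc1` has C6 as a methyl carbon bearing the former H7, with no formal charge on S2 or C6; the alkene `[CH2:7]=[C:8](C)C` has C7 as a methylene end and C8 bearing two methyl groups.

One level throughout, B3LYP-D3(BJ)/def2-SVP, gas phase, geometries and harmonic frequencies included; in this class one molecule passes through the saddle point; each barrier is taken from the reactant at its lowest located minimum.

Zero-point energy is what a molecule's vibrations keep at absolute zero; a barrier takes in its change from starting point to saddle point.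

In electronic energy the barrier is 8.8 kcal/mol, with zero-point energy 6.7 kcal/mol: this step's correction comes to -2.1 kcal/mol.

In the 62 steps counted for this class the median correction is -2.2 kcal/mol, four in five from -2.4 kcal/mol to -1.9 kcal/mol; this step's correction lies inside that range.

An estimate for a further step of the class: its electronic barrier with 2.2 kcal/mol taken off, give or take 0.3 kcal/mol; at least four counted steps in five bear that out.

8.8 kcal/mol less 2.2 kcal/mol leaves 6.6 kcal/mol; computed: 6.7 kcal/mol; the gap, 0.1 kcal/mol, lies inside the margin. B3LYP-D3(BJ)/def2-SVP puts this step's electronic barrier too low: on the same geometries ωB97M-V/def2-TZVP gives 19.6 kcal/mol.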